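Student: How high is the barrier for closing `C/[CH:5]=[N+:6](\[O-:8])C(O)O` to the three-membered ring of `CC1ON1C(O)O`, and what does the transition state look like?

Tutor: Let us begin where a forecaster began who saw only the drawn structures. The forecaster pictured the three atoms C5, N6 and O8 folding so that the terminal oxygen would swing onto the carbon. It reasoned that the carbon-nitrogen bond would have to give up its double-bond character, and that the groups on the carbon would have to rotate away from their starting arrangement. The forecaster thought that this motion would cost the delocalization of the three-atom unit before the new bond could pay anything back. The substituents were expected to be of no help. The forecaster judged the methyl group on C5 to be a weak donor that would steady the starting compound. It thought that the saturated group on N6, the carbon with two hydroxyl groups, would exert only an inductive pull and should leave the barrier where it is. From all this the forecaster expected a high barrier of the ordinary size for this kind of closure. The forecaster assumed that the ring compound would lie above the open form, and it inferred that the transition state should therefore lie toward the product end. Both C5 and N6 would have to pyramidalize before the bond is made, the forecaster argued, so the oxygen should already stand close to the carbon at the saddle point.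

Now to the reaction itself, written with labels as `C/[CH:5]=[N+:6](/C(O)O)[O-:8]>>C[CH:5]1[O:8][N:6]1C(O)O`. As drawn, C5-O8 forms, and with it a ring of three atoms closes. For the energies a convention is needed: the level is ωB97M-V/def2-TZVP//B3LYP-D3(BJ)/def2-SVP in the gas phase and the energies are given in electronic energy, unless something else is named; a barrier is counted from the minimum at the reactant end of the path. The climb to the saddle point comes out as a barrier of 52.1 kcal/mol in electronic energy above the minimum at the reactant end of the path at ωB97M-V/def2-TZVP//B3LYP-D3(BJ)/def2-SVP in the gas phase. On that height, the blind forecast of 33.0 kcal/mol for the barrier in electronic energy above the minimum at the reactant end of the path at ωB97M-V/def2-TZVP//B3LYP-D3(BJ)/def2-SVP in the gas phase was 19.1 kcal/mol too low. The other side of the path ends with a reaction energy in electronic energy between the minima at the two ends of the path at ωB97M-V/def2-TZVP//B3LYP-D3(BJ)/def2-SVP in the gas phase that comes to 9.0 kcal/mol.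

Next comes the geometry. The optimised saddle point, which carries a single imaginary frequency of 807i cm-1, has C5-O8 measuring 2.00 Å at the transition state, and the path ends with C5-O8 measuring 1.41 Å at the product end of the path. The blind forecast of 1.85 Å for C5-O8 at the transition state was 0.15 Å too short, which counts as a hit.

How far have the bonds come at that point? A word on the measures: charges are IAO charges and bond orders are Wiberg bond orders in the IAO basis, at B3LYP-D3(BJ)/def2-SVP. The analysis finds C5-O8 with a bond order of 0.40 at the transition state, C5-N6 with a bond order of 1.36 and N6-O8 with a bond order of 0.98. The carbon carries -0.07 e on C5 at the reactant end of the path and 0.21 e on C5 at the transition state. In the calculation, along the path the bonds change in one stage, and C5-O8 has covered 15% of the way to its product bond order at the transition state. As to where the saddle point lies on the path, the blind forecast that the transition state would be late does not hold: the saddle point is early.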